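Bonds to make and break, read off `[CH:8]#[CH:7].Fc1c(F)c(F)c([S:1][OH:2])c(F)c1F>>Fc1c(F)c(F)c([S@@:1]([CH:7]=[CH2:8])=[O:2])c(F)c1F`: O2-H2 breaks, C8-H2 forms with that same hydrogen, and C7-S1 forms, joining the sulfur to the other carbon of the triple bond. One molecule is ethyne, with nothing on it but hydrogen: C7 and C8 share the triple bond and each carries one hydrogen of its own. The other molecule is a sulfenic acid. Its S1 has two single bonds, one to O2, which carries H2, and one to a ring carbon. That ring is a benzene ring of six carbons, with fluorine on all five remaining positions. The two ring carbons flanking the one bonded to S1 both carry fluorine, so the sulfur has a fluorinated carbon on either side of its point of attachment. What is new in the product: C8 is a methylene end bearing two hydrogens, the former H2 and its own, C7 bears one hydrogen and S1, and C8-C7 drops to a double bond. S1 now bears the ring, C7 and O2, with O2 drawn doubly bonded to it and free of hydrogen, which makes this a sulfoxide, drawn with one definite configuration at sulfur.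

This reaction's class has a card (the numbers of one class's reactions, counted together), which rests on 37 reactions of our own computing; each is, as drawn, a syn addition of a sulfenic acid to an alkyne over five centres, giving the vinyl sulfoxide; without exception they pair ethyne with a sulfenic acid, or a terminal alkyne with methanesulfenic acid or another sulfenic acid; in all they have 10 to 16 non-hydrogen atoms. Among the card's reactions the group on the triple bond and the group on the sulfur of a sulfenic acid change. A barrier counts from the separated molecules; all energies are electronic, at ωB97M-V/def2-TZVP//B3LYP-D3(BJ)/def2-SVP in the gas phase. The barriers on the card centre on a median of 13.1 kcal/mol and, for eight of ten, stay between 11.6 kcal/mol and 16.1 kcal/mol. The card's test on itself: each member is left out in turn and given the median of the others; the mean absolute error is 1.6 kcal/mol, and 73% of the estimates lie within two kcal/mol. The estimate for this reaction is 13.0 kcal/mol: the median of the members beside it. The barrier that the calculation finds for this reaction is 17.3 kcal/mol. Against the card's middle eight tenths this barrier lies over the span's upper end. The estimate missed by 4.3 kcal/mol, too low; that is larger than the card's mean error of 1.6 kcal/mol. At the saddle point, C8-H2 spans 1.38 Å to 1.49 Å over the card's middle eight tenths, is estimated at 1.44 Å and calculated at 1.42 Å; C7-S1 spans 2.36 Å to 2.46 Å over the card's middle eight tenths, is estimated at 2.40 Å and calculated at 2.38 Å; O2-H2 spans 1.13 Å to 1.21 Å over the card's middle eight tenths, is estimated at 1.17 Å and calculated at 1.18 Å.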